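The forecaster thought of a dipole on seeing the two structures. They are drawn here with their reacting atoms labelled: `Fc1ccccc1[C:2]#[N+:8][S-:6].C[C:3](C)=[CH2:7]>>C[C:3]1(C)[S:6][N:8]=[C:2](c2ccccc2F)[CH2:7]1`.

The step drawn here, read from left to right, is a 1,3-dipolar cycloaddition of a nitrile sulfide to an alkene.

Partner A is `Fc1ccccc1[C:2]#[N+:8][S-:6]`, which bears C2, S6 and N8, and partner B is `[CH2:7]=[C:3](C)C`, which bears C3 and C7. In partner A a fluorophenyl group stands on C2, C2 is joined to N8 by a triple bond, N8 carries a formal positive charge and S6 a formal negative charge. In partner B, C3 carries two methyl groups, C7 is a terminal methylene, and the two are joined by a double bond. The product is a five-membered ring. C2-C7 and S6-C3 are its new bonds. In the product C2 and N8 are joined by a double bond, and C3 and C7 by a single bond.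

How long should the two new bonds be at the transition state? The forecaster reasoned that the compact carbon C2 would approach the terminal methylene C7. It reasoned that the large, soft sulfur S6 would close onto C3 from a distance. Carbon-sulfur bonds were thought to be intrinsically much longer than carbon-carbon bonds. The forecaster expected a greater distance for S6-C3 than for C2-C7.

How high should the barrier be? The forecaster judged the nitrile sulfide a high-energy, reactive dipole. The fluorophenyl group should conjugate with C2 and steady the dipole slightly, which should raise the barrier. The two methyl groups should make the alkene more nucleophilic and lower the barrier. The forecaster expected the balance of these effects to set the height.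

Where along the path should the transition state lie? The forecaster expected it to lie early, with both forming bonds still distant from their final lengths.

Now the calculation, one question at a time, beginning with the lengths. The optimised saddle point has a C2-C7 distance of 2.23 Å at the transition state. The forecast of 2.20 Å for C2-C7 was 0.03 Å too short, which counts as a hit. At the sulfur end the same structure has an S6-C3 distance of 2.83 Å. The forecast of 2.60 Å for S6-C3 was 0.23 Å too short.

Which pairing of frontier orbitals has the narrower gap? The calculation starts from the HOMO of partner A at -5.8 eV at B3LYP-D3(BJ)/def2-SVP and the LUMO of partner A at -2.1 eV at B3LYP-D3(BJ)/def2-SVP. Beside them stand the HOMO of partner B at -6.7 eV at B3LYP-D3(BJ)/def2-SVP and the LUMO of partner B at 0.5 eV at B3LYP-D3(BJ)/def2-SVP. The gap from the HOMO of partner A to the LUMO of partner B at B3LYP-D3(BJ)/def2-SVP, 6.3 eV, is larger than the gap from the HOMO of partner B to the LUMO of partner A at B3LYP-D3(BJ)/def2-SVP, 4.6 eV.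

How much energy is at stake over the whole step? What follows is electronic energy at ωB97M-V/def2-TZVP on geometries from B3LYP-D3(BJ)/def2-SVP in the gas phase wherever nothing else is named, with each barrier counted from the separated molecules. Between the two sides of the equation stands a -51.9 kcal/mol reaction energy in electronic energy between the separate, relaxed molecules of the two sides at ωB97M-V/def2-TZVP//B3LYP-D3(BJ)/def2-SVP in the gas phase.

What does the climb to the saddle point consist of? One part of the bill is 15.0 kcal/mol of electronic energy to distort partner A into its transition-state shape at B3LYP-D3(BJ)/def2-SVP in the gas phase. The other part is 6.9 kcal/mol of electronic energy to distort partner B into its transition-state shape at B3LYP-D3(BJ)/def2-SVP in the gas phase. Against these stands an electronic interaction energy of -15.2 kcal/mol between the two distorted partners at the transition state at B3LYP-D3(BJ)/def2-SVP in the gas phase. The 15.0 kcal/mol of electronic energy to distort partner A, the 6.9 kcal/mol of electronic energy to distort partner B and the electronic interaction energy of -15.2 kcal/mol between them add up to the barrier of 6.7 kcal/mol in electronic energy above the separated molecules at B3LYP-D3(BJ)/def2-SVP in the gas phase. For the barrier itself the calculation arrives at a barrier of 11.5 kcal/mol in electronic energy above the separated molecules at ωB97M-V/def2-TZVP//B3LYP-D3(BJ)/def2-SVP in the gas phase. The blind forecast of 13.0 kcal/mol for the barrier in electronic energy above the separated molecules at ωB97M-V/def2-TZVP//B3LYP-D3(BJ)/def2-SVP in the gas phase was 1.5 kcal/mol too high, which counts as a hit.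

One yardstick is needed for the remaining question. By bond order is meant the Wiberg bond order in the IAO basis, at B3LYP-D3(BJ)/def2-SVP.

How far have the bonds come at the saddle point? The end of the path offers the comparison for the lengths, with a C2-C7 distance of 1.52 Å at the product end of the path and an S6-C3 distance of 1.88 Å. The saddle point itself carries a bond order of 0.30 for C2-C7 at the transition state and a bond order of 0.22 for S6-C3. The same structure also has a bond order of 2.11 for C2-N8 and a bond order of 1.61 for C7-C3. C2-C7 stands at 30% of its change in bond order, and S6-C3 stands at 24% of its change in bond order. The two forming bonds have made 27% of their change in bond order on average. The blind forecast that the transition state would be early holds: this is an early transition state.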